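A: The forecaster could see the structures, the bonds that change, the level and the medium. It saw no number of the calculation, so the height of the step and the length of the new bond at the saddle point had to be guessed. The step as drawn is `CC/[N:6]=[CH:1]/[C:4](C(F)(F)F)=[N+:5]=[N-:9]>>CC[n:6]1[cH:1][c:4](C(F)(F)F)[n:5][n:9]1`.

B: Walk me through the left side.

A: It is an open chain. N6 carries the ethyl group and is doubly bonded to C1. C1 is joined to C4, which bears the trifluoromethyl group and the diazo unit, N5 and then the terminal N9.

B: And the right side?

A: A five-membered ring stands there. The one new bond is N6-N9, and it closes the ring. With the ring drawn in alternating bonds, N6-C1 and C4-N5 drop to single bonds and C1-C4 rises to a double bond.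

B: What do we call the step?

A: The step drawn here, read from left to right, is a ring closure of an alpha-diazoimine to a 1,2,3-triazole.

B: How did the forecaster reason from there?

A: The forecaster pictured the lone pair of N6 bending toward N9. It reasoned that only a rotation about C1-C4 would be needed to bring the two atoms within reach. It argued that the trifluoromethyl group should make N9 a better acceptor for that lone pair. The ethyl group was thought to leave the approach free.

B: Where should that lead?

A: The forecaster expected a low barrier. At the saddle point N6 and N9 should still stand well apart, beyond their final bond length. The new bond would only be beginning to form, so the transition state should be early.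

B: Now the calculation. How high is the step?

A: The level is ωB97X-D/def2-TZVP//B3LYP-D3(BJ)/def2-SVP in the gas phase, the energies are given in free energy (low modes after Grimme, 1 M) and a barrier is counted from the minimum at the reactant end of the path, unless something else is named. The climb comes out as a barrier of 8.8 kcal/mol at ωB97X-D/def2-TZVP//B3LYP-D3(BJ)/def2-SVP in the gas phase, in free energy (low modes after Grimme, 1 M), above the minimum at the reactant end of the path. The blind forecast of 12.0 kcal/mol for the barrier in free energy (low modes after Grimme, 1 M) above the minimum at the reactant end of the path at ωB97X-D/def2-TZVP//B3LYP-D3(BJ)/def2-SVP in the gas phase lies 3.2 kcal/mol over the calculated value.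

B: And the product against the reactant?

A: That gap comes out as a reaction energy of -24.6 kcal/mol at ωB97X-D/def2-TZVP//B3LYP-D3(BJ)/def2-SVP in the gas phase, in free energy (low modes after Grimme, 1 M), between the minima at the two ends of the path. The path has a single stage.

B: Take me to the saddle point. What about the new bond?

A: The optimised structure has N6-N9 at 2.34 Å at the transition state. The forecast of 2.05 Å for N6-N9 is 0.29 Å shorter than the calculated value.

B: And in the finished ring?

A: There the calculation places N6-N9 at 1.35 Å at the product end of the path.

B: What can you add beyond the lengths?

A: By bond order is meant the Wiberg bond order in the IAO basis, by charge the IAO charge, at B3LYP-D3(BJ)/def2-SVP. The saddle point carries N6-N9 with a bond order of 0.28 at the transition state, beside C1-C4 with a bond order of 1.14. The same structure has N6-C1 with a bond order of 1.78, along with N5-N9 with a bond order of 2.26. N6-N9 has made 18% of its change in bond order.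

B: So where on the path does the saddle point stand?

A: The blind forecast that the transition state would be early holds: the saddle point is early.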